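The 3-cyanophenyl member: `C[N+:7]([B-:2](F)(F)[CH2:8][C:6](c1cccc(C#N)c1)=[CH2:1])=[CH2:9]>>C[N:7]([B:2](F)F)[CH2:9][CH2:1][C:6](c1cccc(C#N)c1)=[CH2:8]`

The 2-furyl member: `C[N+:7]([B-:2](F)(F)[CH2:8][C:6](c1ccco1)=[CH2:1])=[CH2:9]>>C[N:7]([B:2](F)F)[CH2:9][CH2:1][C:6](c1ccco1)=[CH2:8]`

As drawn, from left to right, either reaction is a transfer of the allyl group from boron to the imine carbon within the adduct of an allylborane with an imine, over a ring of six, giving an aminoborane.

The single change between the two structures: C6 carries a 3-cyanophenyl ring in the 3-cyanophenyl member and a 2-furyl ring in the 2-furyl member. Everything else is identical, so the labels serve for both. Start with the reactants. B2 has two fluorines and a formal negative charge, and it is bonded to N7, which has a formal positive charge. N7 also has a methyl group and a double bond to the methylene carbon C9: that's the imine half. The last substituent on B2 is the methylene carbon C8, joined to C6, and C6 is double-bonded to the terminal methylene C1: that's the allyl half, with C8 and C1 as its ends.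

In both reactions C1-C9 forms and C8-B2 breaks, across the ring of six made up of C1, C6, C8, B2, N7 and C9. C6-C8 rises to a double bond; C1-C6 and N7-C9 each drop to a single bond.

Where the group sits: on C6, a ring atom that is in neither C1-C9 nor C8-B2, right next to C1 and C8, which are. In the 3-cyanophenyl member, the cyano group stands meta to the bond to C6. In the 2-furyl member, the ring carbon bonded to C6 is next to the ring oxygen.

Products: N7 and B2 are neutral, and N7 holds its methyl group, B2 and C9. C9 and C1 form a two-carbon link from N7 to C6, and C8 is now the terminal methylene.

Both members' barriers are counted from the reactant at its lowest located minimum; the barriers are given in electronic energy, in the gas phase; both levels use one set of geometries, optimised at B3LYP-D3(BJ)/def2-SVP; which barrier is the lower is said only for gaps over 1.0 kcal/mol. The members are compared by their boat transition states, and the chair ones are left out.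

At B3LYP-D3(BJ)/def2-SVP the calculation gives 13.6 kcal/mol for the 3-cyanophenyl member and 10.6 kcal/mol for the 2-furyl member; between the two lies a gap of 3.0 kcal/mol, the 2-furyl member being the lower.

The 3-cyanophenyl member comes to a barrier of 18.0 kcal/mol at ωB97M-V/def2-TZVP, the 2-furyl member to one of 15.4 kcal/mol: the 2-furyl member has the lower barrier, by 2.6 kcal/mol.

With the change of level the 3-cyanophenyl member's barrier moves by +4.4 kcal/mol and the 2-furyl member's by +4.8 kcal/mol; the 2-furyl member's barrier less the 3-cyanophenyl member's makes a gap of -3.0 kcal/mol before the change and of -2.6 kcal/mol after, a move of 0.4 kcal/mol.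

Across 101 counted pairs of 97 reactions in this class, barriers move by 4.1 kcal/mol in the median, gaps by 0.4 kcal/mol, each taken without its sign; in eight of ten pairs the gap moves by 0.7 kcal/mol at most; 71 of the pairs have a gap that is called at B3LYP-D3(BJ)/def2-SVP: at ωB97M-V/def2-TZVP the order is kept in 70 of these, turned round in none and too close to call in 1; the count takes in this pair too.

When a further pair of the class is taken up, take the gap at B3LYP-D3(BJ)/def2-SVP as the estimate of the gap at ωB97M-V/def2-TZVP, usually to within 0.7 kcal/mol; a single barrier is another matter: its median move, 4.1 kcal/mol, is at least twice the gap's, 0.4 kcal/mol; these numbers leave aside how near either level comes to the truth.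

This pair's gap moves by 0.4 kcal/mol, within the allowance of 0.7 kcal/mol; the pair's order holds: the 2-furyl member has the lower barrier at B3LYP-D3(BJ)/def2-SVP and at ωB97M-V/def2-TZVP.

How often such an estimate holds was counted on some computed cases of the class; for further cases it may hold less often.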